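Which bonds have to be made and broken in this step: `CS[C:1](=[S:3])[O:7][CH2:6][CH2:4]C(=O)N(C)C>>CS[C:1]([SH:3])=[O:7].CN(C)C(=O)[CH:4]=[CH2:6]`?

As drawn, from left to right, this step is a Chugaev elimination. One bond has to be made, H4-S3, and two have to be broken, H4-C4 and C6-O7.

Let us read the reactant slowly, along its chain: `CS[C:1](=[S:3])[O:7][CH2:6][CH2:4]C(=O)N(C)C`. It is one neutral molecule with no ring. At its left end a methyl group sits on a sulfur atom, and that sulfur is bonded to C1. C1 bears this methylthio group, a double bond to S3 and a single bond to O7. O7 links C1 to the methylene carbon C6. C6 is bonded to C4, which carries H4, another hydrogen and the dimethylamide group, attached through its carbonyl carbon.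

Now trace the atoms that take part: S3, C1, O7, C6, C4 and H4 lie in that sequence along one chain, with S3 at one end and H4 at the other. The new bond H4-S3 joins those two ends, and at the saddle point the reacting atoms form a ring of six atoms. The methyl group on sulfur and the dimethylamide group stay outside that ring, and none of their bonds stands among those that change.

The break at C6-O7 divides the chain into two molecules. In the sulfur-containing product, O7-C1 rises to a double bond and C1-S3 drops to a single bond, and S3 now bears the former H4. In the other product, C4-C6 rises to a double bond. C4 now bears the dimethylamide group and one hydrogen, and C6 is a methylene end.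

Gas phase, electronic energies, barriers from the reactant at its lowest located minimum; the geometries come from B3LYP-D3(BJ)/def2-SVP. At M06-2X/def2-TZVP this step's barrier is 45.9 kcal/mol, at ωB97M-V/def2-TZVP 44.3 kcal/mol: a move by -1.6 kcal/mol. The 73 steps of its class computed alike show -1.6 kcal/mol in the median for that change, eight of ten between -2.0 kcal/mol and -1.1 kcal/mol: this step lies inside that span. A next step of this class computed alike: its barrier at M06-2X/def2-TZVP plus the class's median, give or take 0.5 kcal/mol, is what to expect at ωB97M-V/def2-TZVP: it held in eight of ten or more of these steps. For this step the sum is 44.3 kcal/mol and the barrier at ωB97M-V/def2-TZVP 44.3 kcal/mol: 0.0 kcal/mol apart, within the allowance; taken as it is, the barrier at M06-2X/def2-TZVP misses that at ωB97M-V/def2-TZVP by 1.6 kcal/mol; this step is one of the 73 steps counted.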